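The groups around the reacting atoms can be read straight off the drawing: `C[C:3](=[CH2:7])[CH-:8][N+:4](C)=[CH2:2]>>C[C:3]1=[CH:8][N:4](C)[CH2:2][CH2:7]1`. The step drawn here, read from left to right, is a 1,5-electrocyclisation of a C-vinyl azomethine ylide. The reactant is an open chain of five atoms, running C2, N4, C8, C3, C7, and both of its ends are bare methylene carbons. C2 bears two hydrogens and is double-bonded to N4. C7 also bears two hydrogens and is double-bonded to C3. N4 carries the formal positive charge and a methyl group. C8, next to it, carries the formal negative charge and one hydrogen, and it is the link between N4 and C3. C3 carries a methyl group and no hydrogen. The molecule is neutral overall, with its two formal charges on neighbouring atoms.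

Four bonds change in this step. The two methylene ends meet, and C2-C7 forms as the new carbon-carbon bond. C3-C7 drops to a single bond, and N4-C2 drops to a single bond. C8-C3 rises to a double bond. No hydrogen moves, no methyl group moves, and no bond breaks outright.

The product, `C[C:3]1=[CH:8][N:4](C)[CH2:2][CH2:7]1`, is a five-membered ring containing one nitrogen, closed by the new bond. N4 is now a neutral ring nitrogen bearing its methyl group, and the formal charges are gone. C2 and C7 are ring methylenes joined to each other, and the ring double bond carries the methyl group at C3 and the one hydrogen at C8.

Counted from the reactant at its lowest located minimum: electronic energies, gas phase, geometries from B3LYP-D3(BJ)/def2-SVP throughout. This step's barrier is 11.8 kcal/mol at M06-2X/def2-TZVP and 10.4 kcal/mol at ωB97M-V/def2-TZVP: it moves by -1.4 kcal/mol. For that change the class's median is -1.7 kcal/mol over 49 steps computed alike; eight of ten lie between -2.4 kcal/mol and -1.4 kcal/mol; this step lies at the upper edge of that span. In eight of ten or more of these steps the class's median, added to the barrier at M06-2X/def2-TZVP, gave the barrier at ωB97M-V/def2-TZVP to within 0.7 kcal/mol: on a next step of the class computed alike allow for that much. For this step too the sum came within the allowance: 10.1 kcal/mol, 0.3 kcal/mol from its barrier at ωB97M-V/def2-TZVP; with nothing added the two barriers lie 1.4 kcal/mol apart; this step is itself among the 49 steps counted.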